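Let us look at what is drawn on the board. We have the diene `C/[CH:9]=[CH:8]/[CH:5]=[CH:7]/Cl`, with a chlorine on C7 and a methyl group on C9, and the aldehyde `[O:6]=[CH:1]C1CCC1`, whose carbonyl carbon C1 carries a cyclobutyl group. In the second member the aldehyde is `[O:6]=[CH:1]C(F)F`, and C1 carries a difluoromethyl group. That is the one change we are making, and it sits directly on an atom that takes up a new bond.

We write the cyclobutyl reaction out in full: `C/[CH:9]=[CH:8]/[CH:5]=[CH:7]/Cl.C1CC([CH:1]=[O:6])C1>>C[C@H:9]1[CH:8]=[CH:5][C@@H:7](Cl)[C@H:1](C2CCC2)[O:6]1`. Two bonds form, C7-C1 and C9-O6, and both members close the same kind of ring.

From the structures, one would expect the carbonyl to act as the acceptor and the diene as the donor. The forecaster reasoned that a lowered empty orbital on the carbonyl would speed the addition. The forecaster argued that the difluoromethyl group would pull strongly on C1 and make that carbon more electrophilic. The forecaster expected the cyclobutyl group to donate weakly and to slow the addition. The forecaster concluded that the difluoromethyl member would have the lower barrier by a clear margin.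

Here the level is ωB97M-V/def2-TZVP//B3LYP-D3(BJ)/def2-SVP in the gas phase, energies are told in electronic energy and a barrier is measured from the separated molecules, save where something else is named. Each member's transition state is the exo one; the endo paths are not compared here. The blind forecast that the difluoromethyl member would have the lower barrier holds: the barrier in electronic energy above the separated molecules at ωB97M-V/def2-TZVP//B3LYP-D3(BJ)/def2-SVP in the gas phase for the cyclobutyl member, 22.9 kcal/mol, is higher than that for the difluoromethyl member, 19.4 kcal/mol. Between the two members, the barrier in electronic energy above the separated molecules at ωB97M-V/def2-TZVP//B3LYP-D3(BJ)/def2-SVP in the gas phase of the cyclobutyl member lies 3.5 kcal/mol above that of the difluoromethyl member. The blind forecast of 4.0 kcal/mol for the gap by which the difluoromethyl member would lie below the other, both barriers taken in electronic energy above the separated molecules at ωB97M-V/def2-TZVP//B3LYP-D3(BJ)/def2-SVP in the gas phase, came out 0.5 kcal/mol too large, which counts as a hit.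

Now we go to the two transition states, and we begin where the group was changed. For the rest of the board, the charges are IAO charges and the bond orders are of Wiberg's kind, in the IAO basis, at B3LYP-D3(BJ)/def2-SVP. At the carbonyl carbon itself, the charge on C1 at the transition state of the difluoromethyl member, 0.11 e, is more negative than that at the transition state of the cyclobutyl member, 0.16 e. Across the carbonyl on O6 we find O6 with a charge of -0.44 e at the transition state of the difluoromethyl member, and beside it O6 with a charge of -0.46 e at the transition state of the cyclobutyl member.

Then we take the new bonds and the diene termini. Here the two members are about the same in the C7-C1 distance, the charge on C7 and the charge on C9, all at the transition state. At the oxygen end, C9-O6 at the transition state of the difluoromethyl member, 2.05 Å, is longer than that bond at the transition state of the cyclobutyl member, 2.00 Å.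

Where does each transition state stand on its path? The transition state of the difluoromethyl member is early, and the transition state of the cyclobutyl member is central.

And where does the step end? The reaction energy in electronic energy between the separate, relaxed molecules of the two sides at ωB97M-V/def2-TZVP//B3LYP-D3(BJ)/def2-SVP in the gas phase for the difluoromethyl member, -32.3 kcal/mol, is lower than that for the cyclobutyl member, -28.9 kcal/mol.

We close with the barriers at the geometry's own level: the barrier in electronic energy above the separated molecules at B3LYP-D3(BJ)/def2-SVP in the gas phase for the difluoromethyl member, 12.2 kcal/mol, is lower than that for the cyclobutyl member, 17.6 kcal/mol.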